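`CO[C:2]1=[CH:5][C:7](=O)[C@@H:8]1Oc1ccccc1`

A methoxy group sits on C2 and a phenoxy group on C8, and C7, the ring neighbour of C8, carries the carbonyl oxygen: `CO[C:2]1=[CH:5][C:7](=O)[C@@H:8]1Oc1ccccc1>>CO/[C:2]([CH:5]=[C:7]=O)=[CH:8]\Oc1ccccc1`. The step drawn here, read from left to right, is an electrocyclic ring opening of a cyclobutenone to a vinylketene.

On the left stands `CO[C:2]1=[CH:5][C:7](=O)[C@@H:8]1Oc1ccccc1`, a four-membered ring made of C2, C5, C7 and C8, with a ketone at C7. C2 and C5 share the ring's carbon-carbon double bond, and C5 bears one hydrogen. C8 is joined to both C2 and C7, bears one hydrogen beside its phenoxy group, and is drawn as a stereocentre. On the right stands `CO/[C:2]([CH:5]=[C:7]=O)=[CH:8]\Oc1ccccc1`, an open chain that runs C8, C2, C5, C7 and ends in the oxygen on C7. C7-C8 breaks, and that opens the ring. The step joins no two atoms that were apart in the reactant. C2-C8 rises to a double bond, C5-C2 drops to a single bond, and C7-C5 rises to a double bond. C7 is then the ketene carbon, with double bonds to C5 and to its oxygen. C2 bears the methoxy group and has a double bond to C8. C8 is a vinyl carbon with its hydrogen and phenoxy group, and its stereocentre is gone.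

Both levels are run on one set of geometries, from B3LYP-D3(BJ)/def2-SVP; electronic energies in the gas phase are used throughout; reaction energies are differences between the reactant and the product, each at its lowest located minimum. This step's reaction energy reads 3.4 kcal/mol at B3LYP-D3(BJ)/def2-SVP and 2.1 kcal/mol at B3LYP-D3(BJ)/def2-TZVP: a shift of -1.3 kcal/mol. In this class, with 919 steps counted, the median shift is -1.8 kcal/mol and eight of ten fall between -2.9 kcal/mol and -0.7 kcal/mol; this step, one of those counted, lies inside that span. On a further step of the class, the class's rule gives its reaction energy at B3LYP-D3(BJ)/def2-TZVP as the one at B3LYP-D3(BJ)/def2-SVP less 1.8 kcal/mol; the margin is 1.1 kcal/mol, that span's farthest reach from its median; it is the shift's spread that the margin measures: how near either level comes to the true value is another matter. For this step the rule yields 3.4 kcal/mol less 1.8 kcal/mol, that is 1.6 kcal/mol; the calculation at B3LYP-D3(BJ)/def2-TZVP has 2.1 kcal/mol, 0.5 kcal/mol away, inside the margin.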